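How do I read this step from its structures, atom by atom, and what does the calculation say about its barrier?

Start with the groups on the reacting atoms in `CC(=O)[N-:8][N+:2](C)=[CH2:9].Br[C:6]#[CH:5]>>CC(=O)[N:8]1[N:2](C)[CH2:9][CH:5]=[C:6]1Br`. The step drawn here, read from left to right, is a 1,3-dipolar cycloaddition of an azomethine imine to an alkyne.

In `CC(=O)[N-:8][N+:2](C)=[CH2:9]`, N8 carries an acetyl group and the formal negative charge. N2, next to it, carries a methyl group and the formal positive charge, and it is double-bonded to C9, a methylene end. The other molecule, `Br[C:6]#[CH:5]`, is bromoethyne: C6 carries the bromine, C5 carries a hydrogen, and a triple bond joins the two. Two bonds form: C9-C5 joins the methylene end to the hydrogen-bearing alkyne carbon, and N8-C6 joins the acylated nitrogen to the bromine-bearing one. C9-N2 drops to a single bond, and C5-C6 becomes a double bond. Both formal charges are gone in `CC(=O)N1C(Br)=CCN1C`, a neutral five-membered ring.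

The barriers told here are electronic energies, all at B3LYP-D3(BJ)/def2-SVP; no structure was relaxed in a solvent model: each such model acts on the gas-phase geometries as they are; each barrier stands above the separated molecules. For this step the calculation gives a barrier of 8.1 kcal/mol in the gas phase and of 9.9 kcal/mol in a conductor-like polarizable continuum model of acetonitrile, a shift of +1.8 kcal/mol with the change of medium. Looking at all 187 counted steps of this class, this change of medium moves the barrier by +3.1 kcal/mol in the median; +1.7 kcal/mol to +5.7 kcal/mol covers eight of ten steps; this step is one of the counted; it lies within that span. If a further step of this class is in question, its barrier in the gas phase plus 3.1 kcal/mol stands for the one in the conductor-like model of acetonitrile, plus or minus 2.6 kcal/mol, the span's greatest distance from the median; the margin tells how well the one medium's barrier can stand in for the other's, nothing on the continuum model's accuracy; more than half of the median shift is margin here (2.6 kcal/mol of 3.1 kcal/mol): the direction carries to a further step, the size much less so. Taking this step as the case, 8.1 kcal/mol plus 3.1 kcal/mol is 11.2 kcal/mol; the barrier computed in the conductor-like model of acetonitrile is 9.9 kcal/mol, and that leaves 1.3 kcal/mol, inside the margin; had nothing been added, 1.8 kcal/mol would lie between the two.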